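Start with what stands in the drawing: `c1coc([N+:1]([CH-:6][CH:9]=[CH2:8])=[CH2:4])c1>>c1coc([N:1]2[CH:6]=[CH:9][CH2:8][CH2:4]2)c1`. N1 carries the furan ring, a formal positive charge and a double bond to the methylene end C4. C6, bonded to N1, bears the formal negative charge and the vinyl group, whose terminal carbon is C8. In the product C4 and C8 are joined, and a second five-membered ring stands beside the furan. C4-C8 forms. N1-C4 drops to a single bond, C9-C8 drops to a single bond, and C6-C9 rises to a double bond. The step drawn here, read from left to right, is a 1,5-electrocyclisation of a C-vinyl azomethine ylide.

The drawing leaves the energy open. How high is the saddle point on the way to the ring? And when one number is quoted for it, what kind of energy is that number, and counted from where? A sceptic asks for the convention before anything else. What follows is electronic energy at ωB97M-V/def2-TZVP on geometries from B3LYP-D3(BJ)/def2-SVP in the gas phase wherever nothing else is named, with each barrier counted from the reactant at its lowest located minimum. On that footing the ring closure has a 5.6 kcal/mol barrier in electronic energy above the reactant at its lowest located minimum at ωB97M-V/def2-TZVP//B3LYP-D3(BJ)/def2-SVP in the gas phase.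

What becomes of that number once the vibrations enter? Counting zero-point energy, the closure has a 5.9 kcal/mol barrier in electronic energy with zero-point energy above the reactant at its lowest located minimum at ωB97M-V/def2-TZVP//B3LYP-D3(BJ)/def2-SVP in the gas phase. The enthalpy of activation is the heat taken up at constant pressure in going from the reactant to the saddle point. For enthalpy the step shows a 5.3 kcal/mol barrier in enthalpy above the reactant at its lowest located minimum at ωB97M-V/def2-TZVP//B3LYP-D3(BJ)/def2-SVP in the gas phase.

And free energy? The harmonic treatment gives a 6.6 kcal/mol barrier in free energy (harmonic, 1 atm) above the reactant at its lowest located minimum at ωB97M-V/def2-TZVP//B3LYP-D3(BJ)/def2-SVP in the gas phase. Going from electronic energy to free energy (harmonic, 1 atm) at B3LYP-D3(BJ)/def2-SVP in the gas phase moves the barrier, counted from the reactant at its lowest located minimum, by 1.0 kcal/mol, which counts as about the same. What do the low modes do? Treated after Grimme, they leave a 6.5 kcal/mol barrier in free energy (low modes after Grimme, 1 atm) above the reactant at its lowest located minimum at ωB97M-V/def2-TZVP//B3LYP-D3(BJ)/def2-SVP in the gas phase. Now the standard state. Change it, and the harmonic treatment has a 6.6 kcal/mol barrier in free energy (harmonic, 1 M) above the reactant at its lowest located minimum at ωB97M-V/def2-TZVP//B3LYP-D3(BJ)/def2-SVP in the gas phase. With the low modes after Grimme the step has a 6.5 kcal/mol barrier in free energy (low modes after Grimme, 1 M) above the reactant at its lowest located minimum at ωB97M-V/def2-TZVP//B3LYP-D3(BJ)/def2-SVP in the gas phase.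

One question remains: where does the count start? The path has a minimum of its own at its reactant end, and that minimum is a separate starting point. From there the step has a 6.2 kcal/mol barrier in electronic energy above the minimum at the reactant end of the path at ωB97M-V/def2-TZVP//B3LYP-D3(BJ)/def2-SVP in the gas phase.

Where does the step lead? The closure has a reaction energy of -51.7 kcal/mol in electronic energy between the minima at the two ends of the path at ωB97M-V/def2-TZVP//B3LYP-D3(BJ)/def2-SVP in the gas phase. The same step also has a reaction energy of -45.3 kcal/mol in electronic energy between the minima at the two ends of the path at B3LYP-D3(BJ)/def2-SVP in the gas phase.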